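Look at this step with me: `O=[C:3]1[CH2:8][C@@:6](C2CC2)(C(F)(F)F)[O:4]1>>O=[C:3]=[CH2:8].FC(F)(F)[C:6](C1CC1)=[O:4]`. The forecaster pictured a four-membered ring that would open by losing C8-C6 and O4-C3 at once. Now read the drawing yourself. The ring holds C3, C8, C6 and O4; C3 also bears the carbonyl oxygen outside the ring, and C6 carries a cyclopropyl group and a trifluoromethyl group. On the right-hand side, C3 and C8 end up in the ketene, while C6 and O4 end up in the carbonyl compound. As drawn, from left to right, this step is a [2+2] cycloreversion of a beta-lactone to a ketene and a carbonyl compound.

What about the lengths? The forecaster reasoned that C8-C6 should stretch well beyond an ordinary bond length, because C6 would gain a carbon-oxygen double bond to O4. It expected O4-C3 to lengthen only moderately. And the energy? The forecaster argued that breaking two strong bonds would cost more than opening the ring would give back. It guessed a barrier from that balance. It concluded that the transition state should sit central.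

Now turn to the calculation, one question at a time. Before any energy, you need the convention. Unless something else is named, an energy here is an electronic energy at ωB97X-D/def2-SVP on geometries from B3LYP-D3(BJ)/def2-SVP in the gas phase, and a barrier is counted from the reactant at its lowest located minimum. Where does the step end? The calculation assigns it a 36.9 kcal/mol reaction energy in electronic energy between the separate, relaxed molecules of the two sides at ωB97X-D/def2-SVP//B3LYP-D3(BJ)/def2-SVP in the gas phase. How high is the climb on the way there? Along the path you meet a barrier in electronic energy above the reactant at its lowest located minimum at ωB97X-D/def2-SVP//B3LYP-D3(BJ)/def2-SVP in the gas phase that comes to 61.3 kcal/mol. The blind forecast of 46.0 kcal/mol for the barrier in electronic energy above the reactant at its lowest located minimum at ωB97X-D/def2-SVP//B3LYP-D3(BJ)/def2-SVP in the gas phase was 15.3 kcal/mol too low.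

Now stand at the saddle point. The optimised structure has a single imaginary frequency of 561i cm-1. The path has a single stage. Which motion carries you across? Of the stretching of the two breaking bonds in the imaginary mode, C8-C6 makes up 45%, and of the stretching of the two breaking bonds in the imaginary mode, O4-C3 makes up 55%.

Take the carbon-carbon bond of the ring. You travel from a C8-C6 distance of 1.54 Å at the reactant end of the path to a C8-C6 distance of 2.13 Å at the transition state. The forecast of 2.15 Å for C8-C6 was 0.02 Å too long, which counts as a hit. And the bond between O4 and C3? Here you travel from an O4-C3 distance of 1.38 Å at the reactant end of the path to an O4-C3 distance of 1.94 Å at the transition state. The forecast of 1.85 Å for O4-C3 was 0.09 Å too short, which counts as a hit.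

What do bond orders and charges tell you? Fix the terms. The bond orders are of Wiberg's kind, in the IAO basis and the charges are IAO charges, at B3LYP-D3(BJ)/def2-SVP. Compare a charge of -0.33 e on C8 at the reactant end of the path with a charge of -0.47 e on C8 at the transition state. For the other end of that bond, set a charge of 0.19 e on C6 at the reactant end of the path beside a charge of 0.31 e on C6 at the transition state. Over at the oxygen, a charge of -0.37 e on O4 at the reactant end of the path stands beside a charge of -0.48 e on O4 at the transition state. At the carbonyl carbon, you have a charge of 0.53 e on C3 at the reactant end of the path and a charge of 0.50 e on C3 at the transition state.

Now the bonds themselves. The two breaking bonds show a bond order of 0.38 for C8-C6 and a bond order of 0.32 for O4-C3. The other two ring bonds show a bond order of 1.34 for C8-C3 and a bond order of 1.38 for C6-O4. For the breaking pair you get a synchronicity of 0.95 at the transition state. How far has each come? C8-C6 stands at 62% of its change in bond order at the transition state, and O4-C3 stands at 68% of its change in bond order. On average the two breaking bonds stand at 65% of their change in bond order. The blind forecast that the transition state would be central does not hold: the transition state is late.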